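`FC(F)(F)/[C:2]([CH:1]=[CH2:4])=[CH:8]\CCC/[CH:5]=[CH:7]/C(F)(F)F`

A trifluoromethyl group sits on C2 and another on C7 in the step drawn as `FC(F)(F)/[C:2]([CH:1]=[CH2:4])=[CH:8]\CCC/[CH:5]=[CH:7]/C(F)(F)F>>FC(F)(F)[C:2]1=[CH:1][CH2:4][C@H:7](C(F)(F)F)[C@H:5]2CCC[C@@H:8]12`. C2 stands next to the reacting atom C8, while C7 reacts itself. C4 is a bare methylene end, and a chain of three methylene groups joins C8 to C5. The step drawn here, read from left to right, is an intramolecular Diels-Alder reaction. C4-C7 and C8-C5 are the two new bonds. C1-C2 rises to a double bond, while C4-C1, C2-C8 and C7-C5 each drop to a single bond. The product drawn has a six-membered ring fused to a five-membered ring, and the ring fusion at the saddle point is cis.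

The forecaster reasoned that both reacting units were electron-poor and that polar help would be slight. It reasoned that the tether would offset some of this by keeping the units close. The forecaster thought that the s-cis form of the diene would add a small cost. It concluded that the barrier should lie somewhat above that of simple parent systems. The forecaster expected a strong release of energy from trading two pi bonds for two sigma bonds. It expected the cis-fused framework and the two trifluoromethyl groups to take back part of that release.

For the numbers, unless something else is named, an energy here is an electronic energy at ωB97M-V/def2-TZVP on geometries from B3LYP-D3(BJ)/def2-SVP in the gas phase, and a barrier is counted from the reactant at its lowest located minimum. The calculation gives a 24.3 kcal/mol barrier in electronic energy above the reactant at its lowest located minimum at ωB97M-V/def2-TZVP//B3LYP-D3(BJ)/def2-SVP in the gas phase. The blind forecast of 27.0 kcal/mol for the barrier in electronic energy above the reactant at its lowest located minimum at ωB97M-V/def2-TZVP//B3LYP-D3(BJ)/def2-SVP in the gas phase was 2.7 kcal/mol too high.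

Zero-point energy is the vibrational energy that a molecule keeps even in its lowest state. With that term included, the saddle point stands at a 25.1 kcal/mol barrier in electronic energy with zero-point energy above the reactant at its lowest located minimum at ωB97M-V/def2-TZVP//B3LYP-D3(BJ)/def2-SVP in the gas phase. Going from electronic energy to electronic energy with zero-point energy at B3LYP-D3(BJ)/def2-SVP in the gas phase moves the barrier, counted from the reactant at its lowest located minimum, by 0.8 kcal/mol, which counts as about the same. Next comes a 23.9 kcal/mol barrier in enthalpy above the reactant at its lowest located minimum at ωB97M-V/def2-TZVP//B3LYP-D3(BJ)/def2-SVP in the gas phase. Going from electronic energy to enthalpy at B3LYP-D3(BJ)/def2-SVP in the gas phase moves the barrier, counted from the reactant at its lowest located minimum, by 0.5 kcal/mol, which counts as about the same. The step then shows a 27.3 kcal/mol barrier in free energy (harmonic, 1 atm) above the reactant at its lowest located minimum at ωB97M-V/def2-TZVP//B3LYP-D3(BJ)/def2-SVP in the gas phase. Going from electronic energy to free energy (harmonic, 1 atm) at B3LYP-D3(BJ)/def2-SVP in the gas phase raises the barrier, counted from the reactant at its lowest located minimum, by 3.0 kcal/mol. Treating the low modes separately yields a 26.5 kcal/mol barrier in free energy (low modes after Grimme, 1 atm) above the reactant at its lowest located minimum at ωB97M-V/def2-TZVP//B3LYP-D3(BJ)/def2-SVP in the gas phase. Going from electronic energy to free energy (low modes after Grimme, 1 atm) at B3LYP-D3(BJ)/def2-SVP in the gas phase raises the barrier, counted from the reactant at its lowest located minimum, by 2.2 kcal/mol. Under the other standard state stand a 27.3 kcal/mol barrier in free energy (harmonic, 1 M) above the reactant at its lowest located minimum at ωB97M-V/def2-TZVP//B3LYP-D3(BJ)/def2-SVP in the gas phase and a 26.5 kcal/mol barrier in free energy (low modes after Grimme, 1 M) above the reactant at its lowest located minimum at ωB97M-V/def2-TZVP//B3LYP-D3(BJ)/def2-SVP in the gas phase.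

The count may also start at the end of the path itself, and that zero yields a 24.3 kcal/mol barrier in electronic energy above the minimum at the reactant end of the path at ωB97M-V/def2-TZVP//B3LYP-D3(BJ)/def2-SVP in the gas phase.

The step ends with a reaction energy of -40.6 kcal/mol in electronic energy between the minima at the two ends of the path at ωB97M-V/def2-TZVP//B3LYP-D3(BJ)/def2-SVP in the gas phase. The geometry calculation returns a reaction energy of -36.4 kcal/mol in electronic energy between the minima at the two ends of the path at B3LYP-D3(BJ)/def2-SVP in the gas phase. The relaxed molecules give a reaction energy of -44.2 kcal/mol in electronic energy between the separate, relaxed molecules of the two sides at ωB97M-V/def2-TZVP//B3LYP-D3(BJ)/def2-SVP in the gas phase. The blind forecast of -36.0 kcal/mol for the reaction energy in electronic energy between the separate, relaxed molecules of the two sides at ωB97M-V/def2-TZVP//B3LYP-D3(BJ)/def2-SVP in the gas phase was 8.2 kcal/mol too high.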